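`Br[c:3]1o[cH:8][cH:4][cH:6]1.C/[CH:9]=[CH:7]/C=O`

Two new carbon-carbon bonds have to be made here. On the ortho paths they are C3-C7 and C8-C9, and on the meta paths they are C3-C9 and C8-C7. Nothing has to break outright: C7-C9 drops to a single bond, C3-C6 and C4-C8 each drop to a single bond as well, and C6-C4 rises to a double bond.

Now look at the two molecules that carry these atoms. The diene is `Br[c:3]1o[cH:8][cH:4][cH:6]1`: C3 carries the bromine, and the five-membered ring runs from C3 through the oxygen to C8, then on to C4 and C6 and back to C3. The second molecule is `C/[CH:9]=[CH:7]/C=O`: C9 carries the methyl group and C7 carries the formyl group.

Which carbon of that double bond meets C3? Pair C3 with C7 and you are on an ortho path; pair C3 with C9 and you are on a meta path. Each pairing goes by two names, exo and endo, and the four paths lead to four products: exo ortho to `C[C@@H]1[C@@H]2C=C[C@@](Br)(O2)[C@H]1C=O`, exo meta to `C[C@@H]1[C@@H](C=O)[C@@H]2C=C[C@@]1(Br)O2`, endo ortho to `C[C@H]1[C@@H]2C=C[C@@](Br)(O2)[C@@H]1C=O`, endo meta to `C[C@H]1[C@H](C=O)[C@@H]2C=C[C@@]1(Br)O2`. In all four the reacting atoms form a ring of six atoms at the transition state, with the formyl group s-cis to the C7-C9 double bond in each case.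

You have three questions to carry along. How far has each new bond come at its transition state? How high is each barrier? Can one path be named over the others?

One word on the yardstick before we set off: charges are IAO charges and bond orders are Wiberg bond orders in the IAO basis, at B3LYP-D3(BJ)/def2-SVP.

Now walk to the exo ortho saddle point. C3-C7 has covered 28% of the way to its product bond order at the transition state of the exo ortho path, and C8-C9 has covered 58% of the way to its product bond order. How high does that saddle point stand? What follows is electronic energy at ωB97M-V/def2-TZVP on geometries from B3LYP-D3(BJ)/def2-SVP in the gas phase wherever nothing else is named, with each barrier counted from the separated molecules. On that scale this path has a 22.4 kcal/mol barrier in electronic energy above the separated molecules at ωB97M-V/def2-TZVP//B3LYP-D3(BJ)/def2-SVP in the gas phase on the exo ortho path.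

Swap the pairing and you reach exo meta. C3-C9 has covered 54% of the way to its product bond order at the transition state of the exo meta path, and C8-C7 has covered 34% of the way to its product bond order. This path has a 20.9 kcal/mol barrier in electronic energy above the separated molecules at ωB97M-V/def2-TZVP//B3LYP-D3(BJ)/def2-SVP in the gas phase on the exo meta path.

Go back to the pairing of C3 with C7, now under the endo name. C3-C7 has covered 23% of the way to its product bond order at the transition state of the endo ortho path, and C8-C9 has covered 62% of the way to its product bond order. Here the calculation shows a 20.1 kcal/mol barrier in electronic energy above the separated molecules at ωB97M-V/def2-TZVP//B3LYP-D3(BJ)/def2-SVP in the gas phase on the endo ortho path.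

Endo meta remains, the pairing of C3 with C9 again. C3-C9 has covered 55% of the way to its product bond order at the transition state of the endo meta path, and C8-C7 has covered 33% of the way to its product bond order. That path comes to a 21.2 kcal/mol barrier in electronic energy above the separated molecules at ωB97M-V/def2-TZVP//B3LYP-D3(BJ)/def2-SVP in the gas phase on the endo meta path.

Can you name one path now? Set endo ortho and exo meta side by side: the barrier in electronic energy above the separated molecules at ωB97M-V/def2-TZVP//B3LYP-D3(BJ)/def2-SVP in the gas phase of the endo ortho path and that of the exo meta path lie 0.8 kcal/mol apart, which counts as about the same. The endo ortho path and the exo meta path lie too close to name a winner.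

What about the whole set? The highest barrier in electronic energy above the separated molecules at ωB97M-V/def2-TZVP//B3LYP-D3(BJ)/def2-SVP in the gas phase in the series is 22.4 kcal/mol, on the exo ortho path. For the spread you have a range of 2.3 kcal/mol between the lowest and the highest value of the barrier in electronic energy above the separated molecules at ωB97M-V/def2-TZVP//B3LYP-D3(BJ)/def2-SVP in the gas phase in the series. Hold the ortho pairing fixed and change exo for endo: from the exo ortho path to the endo ortho path the barrier in electronic energy above the separated molecules at ωB97M-V/def2-TZVP//B3LYP-D3(BJ)/def2-SVP in the gas phase goes down by 2.3 kcal/mol, from 22.4 kcal/mol to 20.1 kcal/mol. Hold the endo name fixed and change the pairing: from the endo meta path to the endo ortho path the barrier in electronic energy above the separated molecules at ωB97M-V/def2-TZVP//B3LYP-D3(BJ)/def2-SVP in the gas phase goes down by 1.1 kcal/mol, from 21.2 kcal/mol to 20.1 kcal/mol. Do the same under the exo name: the barrier in electronic energy above the separated molecules at ωB97M-V/def2-TZVP//B3LYP-D3(BJ)/def2-SVP in the gas phase on the exo ortho path, 22.4 kcal/mol, is higher than that on the exo meta path, 20.9 kcal/mol.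

What sets the saddle points apart? Take the two new bonds of each path and ask which has come further. C8-C9 is further along than C3-C7 at the transition state of the exo ortho path, and C8-C9 is further along than C3-C7 at the transition state of the endo ortho path. On the meta side, at the transition state of the exo meta path, C3-C9 is further along than C8-C7.

And where on the way from the starting molecules to the products do these saddle points stand? The transition state is central in all four paths.

One question remains: how do the four products sit against the starting molecules? In rising order of the reaction energy in electronic energy between the separate, relaxed molecules of the two sides at ωB97M-V/def2-TZVP//B3LYP-D3(BJ)/def2-SVP in the gas phase: the exo meta path, -14.0 kcal/mol, and the endo ortho path, -13.4 kcal/mol, and the endo meta path, -13.0 kcal/mol, and the exo ortho path, -13.0 kcal/mol, about the same.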